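`O=c1o[cH:7][cH:4][cH:1][c:8]1C(F)(F)F.CO[C:3]#[CH:5]>>CO[C:3]1=[CH:5][C@@:8]2(C(F)(F)F)C(=O)O[C@@H:7]1[CH:4]=[CH:1]2`

`C[c:8]1c(=O)o[cH:7][cH:4][cH:1]1.CO[C:3]#[CH:5]>>CO[C:3]1=[CH:5][C@@:8]2(C)C(=O)O[C@@H:7]1[CH:4]=[CH:1]2`

Taken from left to right as drawn, the one reaction is a Diels-Alder reaction of a 2-pyrone with an alkyne and so is the other.

The trifluoromethyl member and the methyl member take the same alkyne, which carries a methoxy group on C3 and a hydrogen on C5, and both build the same bicyclic skeleton. On the left-hand side of each reaction stand this alkyne and a six-membered ring holding one oxygen atom and a carbonyl group. The ring runs from the carbonyl carbon through C8, C1 and C4 to C7, and C7 is bonded to the ring oxygen, which closes the ring at the carbonyl carbon. On the right-hand side stands one bicyclic molecule. Two bonds form, C8-C5 and C7-C3, and no drawn connection between two atoms is lost. C8 and C7 are linked by the carbonyl carbon with the ring oxygen, by C5 and C3, and by C1 and C4. C5-C3, a triple bond on the left-hand side, is a double bond on the right-hand side. C1-C4 rises to a double bond. C8-C1 drops to a single bond, and C4-C7 drops to a single bond.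

The one group that is changed is a trifluoromethyl group in the trifluoromethyl member and a methyl group in the methyl member. On the left-hand side it sits directly on C8, an atom that gains a new bond and stands next to the carbonyl carbon. On the right-hand side it remains on C8, which there carries this group, C5, C1 and the carbonyl carbon.

Either member's reaction energy is a difference between the separate, relaxed molecules of the two sides: right-hand side less left-hand side; lower means further towards the negative; at 1.0 kcal/mol or less apart, two reaction energies are too close to call; the structures of reactants and products were optimised once, in the gas phase, and both media use them; what is compared throughout is the electronic reaction energy at B3LYP-D3(BJ)/def2-SVP.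

Taken in the gas phase, the reaction energy is -47.8 kcal/mol in the trifluoromethyl member's case and -44.9 kcal/mol in the methyl member's; the trifluoromethyl member's reaction energy is the lower of the two, by 2.9 kcal/mol.

In a conductor-like polarizable continuum model of toluene the reaction energy of the trifluoromethyl member is -46.2 kcal/mol and that of the methyl member -43.7 kcal/mol; the trifluoromethyl member's reaction energy is the lower of the two, by 2.5 kcal/mol.

Subtracting the trifluoromethyl member's reaction energy from the methyl member's gives the energy of a formal exchange: the methyl member's reaction forwards, the trifluoromethyl member's backwards.

On going from the gas phase to the conductor-like model of toluene the reaction energy of the trifluoromethyl member shifts by +1.6 kcal/mol, the one of the methyl member by +1.2 kcal/mol; the difference between the two changes by 0.4 kcal/mol, from +2.9 kcal/mol to +2.5 kcal/mol.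

In this class, where 533 pairs of 315 reactions are counted, 0.3 kcal/mol is the median size of a difference's change, 1.1 kcal/mol that of a reaction energy's shift; in eight pairs out of ten the change is 0.5 kcal/mol or less; for the 414 pairs that can be ranked in the gas phase, the ranking in the conductor-like model of toluene is the same in 395, reversed in none and too close to call in 19; this pair is part of that count.

For a pair of the class that was not counted, the difference in the conductor-like model of toluene can be put equal to the one in the gas phase, a rule that is off by 0.5 kcal/mol or less eight times out of ten; in 395 of the 414 ranked pairs the lower member stays the same; for a single reaction energy the median shift is 1.1 kcal/mol, two times the difference's 0.3 kcal/mol or more; the accuracy of the continuum model is not what these counts test.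

The rule, applied to this pair, misses by 0.4 kcal/mol, within the 0.5 kcal/mol allowed; in the gas phase as in the conductor-like model of toluene, the lower reaction energy belongs to the trifluoromethyl member.

How often such an estimate holds was counted on some computed cases of the class; for further cases it may hold less often.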